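The reactant `CS[C:2](=[S:8])[O:7][C:5]1([CH3:6])CCCC1` is a five-membered carbon ring in which C5 carries a methyl group, C6, and the oxygen O7. O7 leads on to C2, which has a double bond to S8 and also a sulfur bearing a methyl group. The full step as drawn is `CS[C:2](=[S:8])[O:7][C:5]1([CH3:6])CCCC1>>CS[C:2]([SH:8])=[O:7].C1CC[C:5](=[CH2:6])C1`. As drawn, from left to right, this step is a Chugaev elimination. H6 leaves C6 for S8, so H6-S8 forms, while H6-C6 and C5-O7 break. C6-C5 rises to a double bond, O7-C2 rises to a double bond, and C2-S8 drops to a single bond. At the transition state the reacting atoms form a ring of six atoms.

The forecaster reasoned that the tertiary carbon C5 would stabilise positive charge building up there. It assumed that the carbon-oxygen cleavage would run ahead of the hydrogen transfer. The forecaster thought S8 would be a soft and fairly basic acceptor for the hydrogen. A hydrogen taken from a plain methyl group should get no help from further substitution. The forecaster judged that these features would lower the barrier relative to a simple primary case.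

For the overall energy, the forecaster reasoned that trading the carbon-sulfur double bond for a carbon-oxygen double bond would be a strongly favourable swap. It expected the new carbon-carbon double bond to add to that. It thought that losing C5-O7 and H6-C6 in exchange for a weak H6-S8 would offset part of the gain. The forecaster concluded that the step should run downhill in electronic energy.

How high is the pass? Energies are given in electronic energy at ωB97M-V/def2-TZVP//B3LYP-D3(BJ)/def2-SVP in the gas phase, unless something else is named, and a barrier is counted from the reactant at its lowest located minimum. The calculation gives a barrier of 34.7 kcal/mol in electronic energy above the reactant at its lowest located minimum at ωB97M-V/def2-TZVP//B3LYP-D3(BJ)/def2-SVP in the gas phase. The blind forecast of 33.0 kcal/mol for the barrier in electronic energy above the reactant at its lowest located minimum at ωB97M-V/def2-TZVP//B3LYP-D3(BJ)/def2-SVP in the gas phase came out 1.7 kcal/mol too low, which counts as a hit.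

On the same geometries, other functionals give other numbers. The barrier in electronic energy above the reactant at its lowest located minimum in the gas phase, always with the saddle point and the minima on both sides as optimised at B3LYP-D3(BJ)/def2-SVP, comes to 28.7 kcal/mol at B3LYP-D3(BJ)/def2-SVP, 35.8 kcal/mol at M06-2X/def2-TZVP, 30.2 kcal/mol at PBE0-D3(BJ)/def2-TZVP, 34.7 kcal/mol at ωB97X-D/def2-SVP and 34.7 kcal/mol at ωB97M-V/def2-TZVP. Set against the functional of the geometries, in electronic energy in the gas phase, the change from B3LYP-D3(BJ)/def2-SVP to M06-2X/def2-TZVP//B3LYP-D3(BJ)/def2-SVP raises the barrier, counted from the reactant at its lowest located minimum, by 7.1 kcal/mol. Another comparison runs the same way: in electronic energy in the gas phase, the change from B3LYP-D3(BJ)/def2-SVP to PBE0-D3(BJ)/def2-TZVP//B3LYP-D3(BJ)/def2-SVP raises the barrier, counted from the reactant at its lowest located minimum, by 1.5 kcal/mol. For the smaller basis set, in electronic energy in the gas phase, the change from B3LYP-D3(BJ)/def2-SVP to ωB97X-D/def2-SVP//B3LYP-D3(BJ)/def2-SVP raises the barrier, counted from the reactant at its lowest located minimum, by 6.0 kcal/mol.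

Solvent comes last. Going from the gas phase to a conductor-like polarizable continuum model of acetonitrile at B3LYP-D3(BJ)/def2-SVP, in electronic energy, lowers the barrier, counted from the reactant at its lowest located minimum, by 4.6 kcal/mol, and going from the gas phase to the SMD (solvation model based on density) continuum model of acetonitrile at B3LYP-D3(BJ)/def2-SVP, in electronic energy, lowers the barrier, counted from the reactant at its lowest located minimum, by 4.4 kcal/mol. For the other solvent, going from the gas phase to a conductor-like polarizable continuum model of toluene at B3LYP-D3(BJ)/def2-SVP, in electronic energy, lowers the barrier, counted from the reactant at its lowest located minimum, by 2.4 kcal/mol, and going from the gas phase to the SMD (solvation model based on density) continuum model of toluene at B3LYP-D3(BJ)/def2-SVP, in electronic energy, lowers the barrier, counted from the reactant at its lowest located minimum, by 2.1 kcal/mol.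

Where does the step lead? The path has a reaction energy in electronic energy between the minima at the two ends of the path at ωB97M-V/def2-TZVP//B3LYP-D3(BJ)/def2-SVP in the gas phase that comes to 11.4 kcal/mol. It also has a reaction energy in electronic energy between the minima at the two ends of the path at B3LYP-D3(BJ)/def2-SVP in the gas phase that comes to 10.4 kcal/mol. The products show a reaction energy in electronic energy between the separate, relaxed molecules of the two sides at ωB97M-V/def2-TZVP//B3LYP-D3(BJ)/def2-SVP in the gas phase that comes to 14.4 kcal/mol. The blind forecast of -10.0 kcal/mol for the reaction energy in electronic energy between the separate, relaxed molecules of the two sides at ωB97M-V/def2-TZVP//B3LYP-D3(BJ)/def2-SVP in the gas phase came out 24.4 kcal/mol too low.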